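`C[c:3]1nc[o:7][cH:8]1`

A: Start with the bonds. C8-H8 breaks and C3-H8 forms: the hydrogen on C8 of `C[c:3]1nc[o:7][cH:8]1` passes to the neighbouring ring carbon C3, the one that carries the methyl group.
B: And what is left?
A: `C[C@@H:3]1N=C[O+:7]=[C-:8]1`. C3 now holds four substituents, the methyl group and the former H8 among them. C8 has no hydrogen and is drawn with a negative formal charge, and O7 next to it is drawn with a positive one. The five-membered ring stays closed throughout.
B: C3-C8?
A: Drawn as part of the delocalised ring in the reactant, and it drops to a single bond in the product. C8-O7 rises to a double bond as drawn.
B: What does the saddle point look like?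
A: C3, C8 and H8 form a three-membered ring of reacting atoms there, and C8-O7 changes outside that ring.
B: Then the questions. How high is the barrier, and how far does the number depend on the level chosen?
A: The convention comes ahead of any number: energies are given in electronic energy at B3LYP-D3(BJ)/def2-SVP in the gas phase, unless something else is named, and a barrier is counted from the minimum at the reactant end of the path. The geometries of the saddle point and of the minima on both sides belong to that level, and every other level is a single point on them.
B: So what does the geometry's own level say?
A: The calculation finds a 70.2 kcal/mol barrier in electronic energy above the minimum at the reactant end of the path at B3LYP-D3(BJ)/def2-SVP in the gas phase, with a reaction energy of 61.2 kcal/mol in electronic energy between the minima at the two ends of the path at B3LYP-D3(BJ)/def2-SVP in the gas phase.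
B: Take the dispersion term away.
A: That leaves a 70.4 kcal/mol barrier in electronic energy above the minimum at the reactant end of the path at B3LYP/def2-SVP//B3LYP-D3(BJ)/def2-SVP in the gas phase. At B3LYP-D3(BJ)/def2-SVP, in electronic energy, the D3(BJ) dispersion term moves the barrier, counted from the minimum at the reactant end of the path, by 0.1 kcal/mol, which counts as about the same.
B: Next level in the series?
A: There the step has a 67.4 kcal/mol barrier in electronic energy above the minimum at the reactant end of the path at M06-2X/def2-TZVP//B3LYP-D3(BJ)/def2-SVP in the gas phase, beside a reaction energy of 59.2 kcal/mol in electronic energy between the minima at the two ends of the path at M06-2X/def2-TZVP//B3LYP-D3(BJ)/def2-SVP in the gas phase. Set against B3LYP-D3(BJ)/def2-SVP, M06-2X/def2-TZVP//B3LYP-D3(BJ)/def2-SVP lowers the barrier, counted from the minimum at the reactant end of the path, by 2.8 kcal/mol, both in electronic energy in the gas phase.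
B: And the remaining one?
A: For this level the computed values are a 65.3 kcal/mol barrier in electronic energy above the minimum at the reactant end of the path at ωB97M-V/def2-TZVP//B3LYP-D3(BJ)/def2-SVP in the gas phase and a reaction energy of 56.5 kcal/mol in electronic energy between the minima at the two ends of the path at ωB97M-V/def2-TZVP//B3LYP-D3(BJ)/def2-SVP in the gas phase.
B: The shift?
A: Set against B3LYP-D3(BJ)/def2-SVP, ωB97M-V/def2-TZVP//B3LYP-D3(BJ)/def2-SVP lowers the barrier, counted from the minimum at the reactant end of the path, by 5.0 kcal/mol, both in electronic energy in the gas phase.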